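A: Look at what sits on the reacting atoms in `CCO[C:9](=[O:7])[N:4](C)[Si:5](C)(C)C>>CCO/[C:9]([O:7][Si:5](C)(C)C)=[N:4]\C`. N4 carries a methyl group and Si5, and Si5 carries three methyl groups. C9 carries an ethoxy group and O7, to which it is doubly bonded.

B: And on the right side?

A: Si5 now sits on O7, N4 is doubly bonded to C9, and the methyl and ethoxy groups stay where they were. So Si5-O7 forms and Si5-N4 breaks, while N4-C9 rises to a double bond and C9-O7 drops to a single bond.

A: The step drawn here, read from left to right, is a 1,3-shift of a silyl group from nitrogen to oxygen.

B: What would one expect from the structures alone?

A: The forecaster reasoned that silicon would tolerate a fifth ligand. It expected O7 to begin bonding to Si5 while Si5-N4 was still largely intact, so Si5-O7 should change before Si5-N4.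

B: And the height of the climb?

A: The forecaster thought the cyclic arrangement of N4, C9, O7 and Si5 would carry a penalty. It expected the long silicon bonds and the expanded coordination to soften that penalty.

B: Where on the path should the saddle sit?

A: It expected the two sides to lie fairly close in energy, so the transition state should be central. It pictured a single exchange through one saddle with no intermediate, so the path should run in one stage.

B: Then follow the path from the reactant end. What conventions apply?

A: For energies, what follows is electronic energy at B3LYP-D3(BJ)/def2-SVP in the gas phase wherever nothing else is named, with each barrier counted from the minimum at the reactant end of the path. For bonds, the bond orders are of Wiberg's kind, in the IAO basis.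

B: Where do O7 and N4 stand relative to Si5 as the stretch opens?

A: 2% into the stretch of the path in which the bonds change, the electronic energy at B3LYP-D3(BJ)/def2-SVP in the gas phase stands at 10.5 kcal/mol above the minimum at the reactant end of the path; Si5-O7 is 2.60 Å long (bond order 0.06), Si5-N4 is 1.84 Å long (0.72).

B: Where does the transition state lie?

A: The transition state comes at 45% of the stretch of the path in which the bonds change. The blind forecast that the transition state would be central holds: judged by how far the bond changes have come, the transition state is central.

B: How high is it?

A: The calculation gives a barrier of 23.7 kcal/mol in electronic energy above the minimum at the reactant end of the path at B3LYP-D3(BJ)/def2-SVP in the gas phase. Beside it stands a barrier of 21.5 kcal/mol in electronic energy above the minimum at the reactant end of the path at ωB97M-V/def2-TZVP//B3LYP-D3(BJ)/def2-SVP in the gas phase. On the height, the blind forecast of 24.0 kcal/mol for the barrier in electronic energy above the minimum at the reactant end of the path at B3LYP-D3(BJ)/def2-SVP in the gas phase lies 0.3 kcal/mol over the calculated value and counts as a hit.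

B: Do Si5-O7 and Si5-N4 change together or one after the other?

A: Si5-O7 reaches half of its change at 40% of the stretch of the path in which the bonds change, and Si5-N4 reaches half of its change at 49% of that stretch. As for their sequence, the blind forecast that Si5-O7 would change before Si5-N4 along the path has the numbers leaning its way: they put Si5-O7 ahead, though not by enough on every measure for a firm call.

B: And the shape of the path as a whole?

A: The forecast that the path would run in one stage holds: the path runs in one stage.

B: Where do O7 and N4 stand relative to Si5 when the stretch closes?

A: 100% into the stretch of the path in which the bonds change, the electronic energy at B3LYP-D3(BJ)/def2-SVP in the gas phase stands at 14.2 kcal/mol above the minimum at the reactant end of the path; Si5-O7 is 1.76 Å long (bond order 0.66), Si5-N4 is 2.68 Å long (0.07). At 100% of that stretch the path is not yet at its end: the energy there lies 2.8 kcal/mol above the minimum at the product end of the path. The step comes with a reaction energy of 11.4 kcal/mol in electronic energy between the minima at the two ends of the path at B3LYP-D3(BJ)/def2-SVP in the gas phase. At this level the two sides lie further apart in energy than the forecaster expected.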